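Student: What happens along the path when this ring nitrogen meets this alkyl bromide?

Tutor: Let us start at the reactant end of the path, where every bond stands as drawn on the left of the arrow, and read the structures slowly. The step is `COCc1cccc[n:5]1.C=CC[CH2:9][Br:2]>>C=CC[CH2:9][n+:5]1ccccc1COC.[Br-:2]`. As drawn, from left to right, this step is a Menshutkin-type alkylation of an azine at nitrogen by an alkyl halide. On the left there are two separate molecules. The first is a six-membered ring of five carbons and N5, and the ring carbon next to N5 carries a methoxymethyl group, an oxygen with a methyl on one side and a methylene on the other. N5 has no formal charge there. The second molecule is a chain of four carbons with a terminal double bond at one end and C9 at the other; C9 holds two hydrogens, its neighbour in the chain, and Br2. On the right, N5 carries a formal positive charge and is joined to C9, and Br2 stands alone as a bromide anion with a formal negative charge. Comparing the two sides, one bond forms, N5-C9, and one breaks, C9-Br2. The ether group and the terminal double bond are drawn unchanged on both sides.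

What remains open is the height of the barrier, the place of the transition state on the path and the order of the two bond changes. To go on, we need a convention for the numbers. Unless something else is named, an energy here is an electronic energy at B3LYP-D3(BJ)/ma-def2-SVP (with p functions on hydrogen) in a conductor-like polarizable continuum model of acetonitrile, and a barrier is counted from the complex of the two partners; the geometries were optimised in that medium too. By bond order is meant the Wiberg bond order in the IAO basis, by charge the IAO charge.

Keep your eye on the pair N5 and C9, and on the bond from C9 to Br2. 4% into the stretch of the path in which the bonds change, the electronic energy at B3LYP-D3(BJ)/ma-def2-SVP (with p functions on hydrogen) in a conductor-like polarizable continuum model of acetonitrile stands at 8.5 kcal/mol above the complex of the two partners; N5-C9 is 2.64 Å long (bond order 0.04), C9-Br2 is 2.11 Å long (0.87).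

Where on the way does the transition state lie? The transition state comes at 42% of the stretch of the path in which the bonds change. Judged by how far the bond changes have come at the transition state, 39% on average (under 40% early, over 60% late), the transition state is early; the per cent of the stretch says where it lies on the way, which is another measure.

What does the climb to it cost? On the path itself the calculation gives a barrier in electronic energy above the complex of the two partners at B3LYP-D3(BJ)/ma-def2-SVP (with p functions on hydrogen) in a conductor-like polarizable continuum model of acetonitrile that comes to 16.3 kcal/mol. Right beside it stands a barrier in electronic energy above the complex of the two partners at ωB97M-V/def2-TZVP//B3LYP-D3(BJ)/ma-def2-SVP (with p functions on hydrogen) in a conductor-like polarizable continuum model of acetonitrile that comes to 21.3 kcal/mol.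

Do the two bonds change together or one after the other? Along the path N5-C9 lags behind C9-Br2. Bond by bond, C9-Br2 reaches half of its change at 43% of the stretch of the path in which the bonds change, and N5-C9 reaches half of its change at 59% of that stretch.

The atoms to look at next are again N5, C9 and Br2. 49% into the stretch of the path in which the bonds change, the electronic energy at B3LYP-D3(BJ)/ma-def2-SVP (with p functions on hydrogen) in a conductor-like polarizable continuum model of acetonitrile stands at 15.9 kcal/mol above the complex of the two partners; N5-C9 is 2.19 Å long (bond order 0.35), C9-Br2 is 2.56 Å long (0.40). The point at 49% of that stretch is not the path's end: its energy stands 37.3 kcal/mol above the minimum at the product end of the path. The step as a whole comes to a reaction energy of -21.4 kcal/mol in electronic energy between the minima at the two ends of the path at B3LYP-D3(BJ)/ma-def2-SVP (with p functions on hydrogen) in a conductor-like polarizable continuum model of acetonitrile.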